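`Fc1cccc([B:2](c2cccc(F)c2)[CH2:4][C:9]#[N:8])c1`

Notes to self, the boron shift. Start with what sits where. B2 carries two aryl rings, each a phenyl with one fluorine meta to boron, and both rings stay on boron on each side of the drawing. The third group on B2 is a cyanomethyl group: C4 is a methylene carbon bonded to boron, C9 is the cyano carbon next to it, and N8 ends the chain.

The reaction as drawn: `Fc1cccc([B:2](c2cccc(F)c2)[CH2:4][C:9]#[N:8])c1>>Fc1cccc([B:2](c2cccc(F)c2)[N:8]=[C:9]=[CH2:4])c1`.

As drawn, from left to right, this step is a 1,3 shift of boron from carbon to nitrogen in alpha-boryl nitriles.

Reading the two sides: B2-N8 forms and B2-C4 breaks. C4-C9 rises to a double bond. C9-N8 is drawn triple on the left and double on the right. Boron ends up at the other end of the three atoms C4, C9 and N8, and C4 is left as a terminal methylene carbon.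

The saddle point and the minima on both sides were optimised at B3LYP-D3(BJ)/def2-SVP in the gas phase; each other level here is a single point on those structures. What is open? How high is the barrier for this shift, and how far does that number differ from one level to the next? And where does the product end lie against the reactant?

Barriers are counted from the reactant at its lowest located minimum; unless something else is named they are given in electronic energy, in the gas phase, at B3LYP-D3(BJ)/def2-SVP.

The geometry's own level gives a barrier of 28.0 kcal/mol above the reactant at its lowest located minimum, in electronic energy at B3LYP-D3(BJ)/def2-SVP in the gas phase. Take the dispersion term away and the calculation has a barrier of 29.2 kcal/mol above the reactant at its lowest located minimum, in electronic energy at B3LYP/def2-SVP//B3LYP-D3(BJ)/def2-SVP in the gas phase. With the dispersion term back in and the basis set changed, the step shows a barrier of 29.8 kcal/mol above the reactant at its lowest located minimum, in electronic energy at B3LYP-D3(BJ)/def2-TZVP//B3LYP-D3(BJ)/def2-SVP in the gas phase. Another functional on that basis set yields a barrier of 25.4 kcal/mol above the reactant at its lowest located minimum, in electronic energy at M06-2X/def2-TZVP//B3LYP-D3(BJ)/def2-SVP in the gas phase. One more functional on it comes out at a barrier of 26.9 kcal/mol above the reactant at its lowest located minimum, in electronic energy at ωB97M-V/def2-TZVP//B3LYP-D3(BJ)/def2-SVP in the gas phase. Back on the basis set of the geometry, a further functional with the dispersion term arrives at a barrier of 24.2 kcal/mol above the reactant at its lowest located minimum, in electronic energy at PBE0-D3(BJ)/def2-SVP//B3LYP-D3(BJ)/def2-SVP in the gas phase.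

Now the product end, in the same order of levels. The step has a -7.6 kcal/mol reaction energy between the reactant and the product, each at its lowest located minimum, in electronic energy at B3LYP-D3(BJ)/def2-SVP in the gas phase. Next in line stand a -9.3 kcal/mol reaction energy between the reactant and the product, each at its lowest located minimum, in electronic energy at B3LYP/def2-SVP//B3LYP-D3(BJ)/def2-SVP in the gas phase and a -5.1 kcal/mol reaction energy between the reactant and the product, each at its lowest located minimum, in electronic energy at B3LYP-D3(BJ)/def2-TZVP//B3LYP-D3(BJ)/def2-SVP in the gas phase. After those come a -2.9 kcal/mol reaction energy between the reactant and the product, each at its lowest located minimum, in electronic energy at M06-2X/def2-TZVP//B3LYP-D3(BJ)/def2-SVP in the gas phase and a -0.5 kcal/mol reaction energy between the reactant and the product, each at its lowest located minimum, in electronic energy at ωB97M-V/def2-TZVP//B3LYP-D3(BJ)/def2-SVP in the gas phase. The set closes with a -7.0 kcal/mol reaction energy between the reactant and the product, each at its lowest located minimum, in electronic energy at PBE0-D3(BJ)/def2-SVP//B3LYP-D3(BJ)/def2-SVP in the gas phase.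

Now the shifts against the geometry's own level, starting with the dispersion term on its own.

At B3LYP-D3(BJ)/def2-SVP, in electronic energy, the D3(BJ) dispersion term lowers the barrier, counted from the reactant at its lowest located minimum, by 1.2 kcal/mol. On the basis set side, from B3LYP-D3(BJ)/def2-SVP to B3LYP-D3(BJ)/def2-TZVP//B3LYP-D3(BJ)/def2-SVP the barrier, counted from the reactant at its lowest located minimum, rises by 1.8 kcal/mol; both barriers are in electronic energy in the gas phase. With the functional changed as well, from B3LYP-D3(BJ)/def2-SVP to M06-2X/def2-TZVP//B3LYP-D3(BJ)/def2-SVP the barrier, counted from the reactant at its lowest located minimum, falls by 2.6 kcal/mol; both barriers are in electronic energy in the gas phase. And on the basis set of the geometry, from B3LYP-D3(BJ)/def2-SVP to PBE0-D3(BJ)/def2-SVP//B3LYP-D3(BJ)/def2-SVP the barrier, counted from the reactant at its lowest located minimum, falls by 3.8 kcal/mol; both barriers are in electronic energy in the gas phase.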